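`C[Si](C)(C)[CH:1]=[N+:2]=[N-:7].C/[CH:4]=[CH:6]\C=O`

The bonds to be made are C1-C6 and N7-C4, in `C[Si](C)(C)[CH:1]=[N+:2]=[N-:7].C/[CH:4]=[CH:6]\C=O>>C[Si](C)(C)[C@@H:1]1[N:2]=[N:7][C@@H:4](C)[C@H:6]1C=O`. As drawn, no bond breaks outright; C1-N2 drops to a single bond and C6-C4 drops to a single bond. C1 carries the trimethylsilyl group and one hydrogen, C4 carries the methyl group, and C6 carries the aldehyde group. The atoms C1, N2, N7, C4 and C6 end up joined in a ring of five atoms. As drawn, from left to right, this step is a 1,3-dipolar cycloaddition of a diazo compound to an alkene.

How high is the saddle point on the way to that ring, and is "the barrier" a single number or several? What follows is electronic energy at ωB97M-V/def2-TZVP on geometries from B3LYP-D3(BJ)/def2-SVP in the gas phase, with each barrier counted from the separated molecules, wherever nothing else is named. On that footing, the step faces a barrier that comes to 13.9 kcal/mol above the separated molecules, in electronic energy at ωB97M-V/def2-TZVP//B3LYP-D3(BJ)/def2-SVP in the gas phase.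

What becomes of that figure when the kind of energy changes? Zero-point energy comes in next, and the saddle point stands at a barrier that comes to 15.5 kcal/mol above the separated molecules, in electronic energy with zero-point energy at ωB97M-V/def2-TZVP//B3LYP-D3(BJ)/def2-SVP in the gas phase. Enthalpy gives a barrier that comes to 14.7 kcal/mol above the separated molecules, in enthalpy at ωB97M-V/def2-TZVP//B3LYP-D3(BJ)/def2-SVP in the gas phase. The step in harmonic free energy shows a barrier that comes to 29.4 kcal/mol above the separated molecules, in free energy (harmonic, 1 atm) at ωB97M-V/def2-TZVP//B3LYP-D3(BJ)/def2-SVP in the gas phase.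

What does the handling of soft vibrations do to the free energy? The treatment of low modes after Grimme gives each vibration an entropy between that of a harmonic oscillator and that of a free rotor, closer to the rotor the softer the vibration, while zero-point energy and enthalpy stay harmonic. Treated this way, the step shows a barrier that comes to 29.6 kcal/mol above the separated molecules, in free energy (low modes after Grimme, 1 atm) at ωB97M-V/def2-TZVP//B3LYP-D3(BJ)/def2-SVP in the gas phase.

And the standard state? Changing it, the calculation arrives at a barrier that comes to 27.5 kcal/mol above the separated molecules, in free energy (harmonic, 1 M) at ωB97M-V/def2-TZVP//B3LYP-D3(BJ)/def2-SVP in the gas phase. The low-mode treatment at that same standard state yields a barrier that comes to 27.7 kcal/mol above the separated molecules, in free energy (low modes after Grimme, 1 M) at ωB97M-V/def2-TZVP//B3LYP-D3(BJ)/def2-SVP in the gas phase.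

What do other levels of theory give on the same geometries? Side by side, the barrier in electronic energy above the separated molecules in the gas phase, always with the saddle point and the minima on both sides as optimised at B3LYP-D3(BJ)/def2-SVP, comes to 9.9 kcal/mol at B3LYP-D3(BJ)/def2-SVP, 18.3 kcal/mol at B3LYP/6-31G(d), 12.5 kcal/mol at M06-2X/6-311+G(d,p), 13.3 kcal/mol at ωB97X-D/def2-SVP and 13.9 kcal/mol at ωB97M-V/def2-TZVP. Each can also be held against the level that produced the geometries. Taking them in turn, set against B3LYP-D3(BJ)/def2-SVP, B3LYP/6-31G(d)//B3LYP-D3(BJ)/def2-SVP raises the barrier, counted from the separated molecules, by 8.4 kcal/mol; both barriers are in electronic energy in the gas phase. Next in the series, set against B3LYP-D3(BJ)/def2-SVP, M06-2X/6-311+G(d,p)//B3LYP-D3(BJ)/def2-SVP raises the barrier, counted from the separated molecules, by 2.6 kcal/mol; both barriers are in electronic energy in the gas phase. For the remaining comparison, set against B3LYP-D3(BJ)/def2-SVP, ωB97X-D/def2-SVP//B3LYP-D3(BJ)/def2-SVP raises the barrier, counted from the separated molecules, by 3.4 kcal/mol; both barriers are in electronic energy in the gas phase.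

Where does the step lead, once the ring has closed? The step has a reaction energy that comes to -25.4 kcal/mol between the minima at the two ends of the path, in electronic energy at ωB97M-V/def2-TZVP//B3LYP-D3(BJ)/def2-SVP in the gas phase. It also has a reaction energy that comes to -17.0 kcal/mol between the minima at the two ends of the path, in electronic energy at B3LYP-D3(BJ)/def2-SVP in the gas phase.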